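Read the drawing. In `CCOC(=O)C[C:3](C)([CH3:1])[S@:7](C)=[O:2]`, C3 carries S7, two methyl groups and a methylene, and that methylene is bonded to the carbonyl carbon of the ethyl ester group. S7 carries O2 and a methyl group of its own. Any carbon next to C3 that bears hydrogen can hand one over to O2, and the drawing has two kinds of such carbon. That gives a fork from the one reactant.

Methyl hydrogen path: `CCOC(=O)C[C:3](C)([CH3:1])[S@:7](C)=[O:2]>>CCOC(=O)C[C:3](C)=[CH2:1].C[S:7][OH:2]`. Here H1 moves off C1, one of the methyl carbons, H1-O2 forms, C3-S7 breaks, S7-O2 drops to a single bond, and C1-C3 rises to a double bond, giving `C=C(C)CC(=O)OCC`.

Methylene hydrogen path: `CCOC(=O)[CH2:8][C:3](C)(C)[S@:7](C)=[O:2]>>CCOC(=O)[CH:8]=[C:3](C)C.C[S:7][OH:2]`. Here H8 moves off C8, the methylene carbon, H8-O2 forms, C3-S7 breaks, S7-O2 drops to a single bond, and C8-C3 rises to a double bond, giving `CCOC(=O)C=C(C)C`.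

Note to self: the labels change with the path, but O2, C3 and S7 are the same atoms in both. Each path makes one bond and breaks two, and each sends off `CSO`. The difference lies in the carbon that gives up its hydrogen: C8 is bonded directly to the ester carbonyl carbon, and C1 is not.

For the bonds and charges below, bond orders are Wiberg bond orders in the IAO basis and charges are IAO charges, at B3LYP-D3(BJ)/def2-SVP. Three things are open. How far has each changing bond come at each transition state? How high is each barrier? And does anything at the transition state go along with the barrier?

Take the hydrogen in transit on the methyl hydrogen path: H1-C1 has covered 50% of the way to its product bond order at the transition state of the methyl hydrogen path, and H1-O2 has covered 48% of the way to its product bond order. H1-C1 and H1-O2 are about equally far along at the transition state of the methyl hydrogen path. And the bond to sulfur? C3-S7 has covered 57% of the way to its product bond order at the transition state of the methyl hydrogen path.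

Now the hydrogen in transit on the methylene hydrogen path: H8-C8 has covered 54% of the way to its product bond order at the transition state of the methylene hydrogen path, and H8-O2 has covered 52% of the way to its product bond order. At the transition state of the methylene hydrogen path, H8-C8 and H8-O2 are about equally far along. At this transition state the ester carbonyl group is s-cis to the forming C8-C3 double bond. And the bond to sulfur? C3-S7 has covered 36% of the way to its product bond order at the transition state of the methylene hydrogen path. Against the two bonds of H8, H8-O2 is further along than C3-S7 at the transition state of the methylene hydrogen path, and at the transition state of the methylene hydrogen path, C3-S7 is less advanced than H8-C8. Where each saddle point stands on its path: the transition state is central in both paths.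

Now the energies. Unless something else is named, an energy here is an electronic energy at ωB97M-V/def2-TZVP on geometries from B3LYP-D3(BJ)/def2-SVP in the gas phase and a barrier is counted from the reactant at its lowest located minimum. How high are the two barriers? From the methyl hydrogen path to the methylene hydrogen path the barrier in electronic energy above the reactant at its lowest located minimum at ωB97M-V/def2-TZVP//B3LYP-D3(BJ)/def2-SVP in the gas phase goes down by 9.6 kcal/mol, from 35.4 kcal/mol to 25.8 kcal/mol. The methylene hydrogen path is favoured over the methyl hydrogen path, of the paths computed. A second pair of barriers comes from the geometry calculation itself: the barrier in electronic energy above the reactant at its lowest located minimum at B3LYP-D3(BJ)/def2-SVP in the gas phase on the methylene hydrogen path, 16.3 kcal/mol, is lower than that on the methyl hydrogen path, 24.5 kcal/mol. Then the separated molecules on the far side of each path: the reaction energy in electronic energy between the separate, relaxed molecules of the two sides at ωB97M-V/def2-TZVP//B3LYP-D3(BJ)/def2-SVP in the gas phase on the methylene hydrogen path, 15.5 kcal/mol, is lower than that on the methyl hydrogen path, 19.0 kcal/mol.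

Where do the two transition states part? The two paths are about the same in the charge on C3 and the charge on O2, all at the transition state. The hydrogen in transit carries 0.23 e on H1 at the transition state of the methyl hydrogen path, and the carbon it is leaving carries -0.44 e on C1. On the other path the pair shows 0.25 e on H8 at the transition state of the methylene hydrogen path and -0.37 e on C8. Sulfur is the next atom to compare: the charge on S7 at the transition state of the methylene hydrogen path, 0.69 e, is more positive than that at the transition state of the methyl hydrogen path, 0.59 e. Back to the bond to sulfur: the share of its change in bond order that C3-S7 has made at the transition state of the methylene hydrogen path, 36%, is smaller than that at the transition state of the methyl hydrogen path, 57%.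

Does the barrier go along with how far C3-S7 has come at the transition state?

In this pair the lower barrier in electronic energy above the reactant at its lowest located minimum at ωB97M-V/def2-TZVP//B3LYP-D3(BJ)/def2-SVP in the gas phase goes with the smaller share of its change in bond order that C3-S7 has made at the transition state.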